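Question: how high is the barrier, and what does the transition state look like, when `[CH2:1]=[C:4]=N` and `C[N:7]=[C:8]=O` join to give the four-membered lactam `[H]/N=C1/CC(=O)N1C`?

The forecaster could see the drawn structures, the bonds that change, the method and the medium. It could see no energy, no length and no bond order from the calculation. To fix the names, partner A is `[CH2:1]=[C:4]=N`, which bears C1 and C4, and partner B is `C[N:7]=[C:8]=O`, which bears N7 and C8. As drawn, C8-C1 forms and N7-C4 forms, and the product holds a ring made of C1, C4, N7 and C8, with a carbonyl oxygen on C8, a methyl group on N7 and an imine nitrogen outside the ring on C4.

The forecaster reasoned that C8 would be the electrophilic centre, since it is flanked by nitrogen and oxygen. It thought that C1 would be the nucleophilic end of its molecule, fed by the lone pair of the imine nitrogen. From this the forecaster expected C1 to attack C8 at the outset, and it expected negative charge to collect on N7 and positive charge on C4. These two atoms should then close the ring. The forecaster therefore guessed a carbon-carbon contact already short at the saddle point, and it guessed a nitrogen-carbon contact still long there. On the energy, the forecaster judged the unsubstituted nucleophile to be only moderate, so that the opening attack should cost real energy. It expected the small ring and the lost cumulated bonding to add to the cost. With one bond advanced and the other not, the forecaster concluded that the transition state as a whole would be central.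

Now the calculation, geometry first. The reacting atoms form a ring of four atoms at the saddle point. The optimised saddle point has C8-C1 measuring 1.78 Å at the transition state. On this carbon-carbon distance, the forecast of 2.05 Å for C8-C1 was 0.27 Å too long. The ring-closing contact appears as N7-C4 measuring 2.47 Å. The forecast of 2.60 Å for N7-C4 was 0.13 Å too long, which counts as a hit. For reference, the finished ring shows C8-C1 measuring 1.55 Å at the product end of the path and N7-C4 measuring 1.41 Å.

The energy comes next, and a convention is needed: what follows is electronic energy at ωB97M-V/def2-TZVP on geometries from B3LYP-D3(BJ)/def2-SVP in the gas phase wherever nothing else is named, with each barrier counted from the complex of the two partners. The cost of bringing each molecule into shape is told by a decomposition: the 8.6 kcal/mol of electronic energy to distort partner A, the 40.1 kcal/mol of electronic energy to distort partner B and the electronic interaction energy of -24.6 kcal/mol between them add up to the barrier of 24.1 kcal/mol in electronic energy above the separated molecules at B3LYP-D3(BJ)/def2-SVP in the gas phase. Between the two molecules, the electronic distortion energy of partner B at B3LYP-D3(BJ)/def2-SVP in the gas phase, 40.1 kcal/mol, is larger than that of partner A, 8.6 kcal/mol. From the complex, the climb comes out as a 28.8 kcal/mol barrier in electronic energy above the complex of the two partners at ωB97M-V/def2-TZVP//B3LYP-D3(BJ)/def2-SVP in the gas phase. As to its height, the blind forecast of 26.0 kcal/mol for the barrier in electronic energy above the complex of the two partners at ωB97M-V/def2-TZVP//B3LYP-D3(BJ)/def2-SVP in the gas phase was 2.8 kcal/mol too low.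

What remains is how far the bonding has come at the saddle point. A word on definitions: the bond orders are of Wiberg's kind, in the IAO basis and the charges are IAO charges, at B3LYP-D3(BJ)/def2-SVP. By this count C8-C1 has covered 62% of the way to its product bond order at the transition state, while N7-C4 has covered 6% of the way to its product bond order. Over both, the two forming bonds have made 34% of their change in bond order on average. Concerning the position of the saddle point along the path, the blind forecast that the transition state would be central does not hold: the saddle point is early.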